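Begin with the groups that you can read off on and next to the reacting atoms of `C[C:3]#[N+:9][S-:4].COC[CH:7]=[C:2](C)C>>COC[C@@H:7]1[S:4][N:9]=[C:3](C)[C:2]1(C)C`. As drawn, from left to right, this step is a 1,3-dipolar cycloaddition of a nitrile sulfide to an alkene. What sits on the nitrile sulfide `C[C:3]#[N+:9][S-:4]`? A methyl group stands on C3, N9 carries the formal positive charge, and S4, at the other end, carries the formal negative charge. And on the alkene `COC[CH:7]=[C:2](C)C`? You find two methyl groups on C2, while C7 bears one hydrogen and a methoxymethyl group, whose ether oxygen lies one carbon away from C7. Which bonds change? Two bonds form: C3-C2 joins the carbon end of the nitrile sulfide to the alkene carbon with the two methyl groups, and S4-C7 joins the sulfur end to the alkene carbon with the methoxymethyl group. C2-C7 drops to a single bond. C3-N9, drawn as a triple bond in the reactant, is a double bond in the product `COC[C@@H:7]1[S:4][N:9]=[C:3](C)[C:2]1(C)C`. What do you have at the end? You have a five-membered ring of C7, S4, N9, C3 and C2, with no formal charge on S4 or N9 and a defined configuration drawn at C7. A barrier is counted from the separated molecules; the structures are the gas-phase ones throughout, and a solvent model is laid on them in single-point calculations; the barriers told here are electronic energies, all at B3LYP-D3(BJ)/def2-SVP. From the gas phase to a conductor-like polarizable continuum model of acetonitrile this step's barrier goes from 7.3 kcal/mol to 11.4 kcal/mol: the change of medium shifts the barrier by +4.1 kcal/mol. Among the steps counted for the class, 570 in all, this change of medium moves the barrier by +2.6 kcal/mol in the median; +1.7 kcal/mol to +4.4 kcal/mol covers eight of ten steps; this step, itself counted, lies within that span. As for a further step of this class, the class's rule gives that step's barrier in the conductor-like model of acetonitrile as the one in the gas phase plus 2.6 kcal/mol; the margin on that is 1.8 kcal/mol (so far does the span reach from its median); the margin tells how well the one medium's barrier can stand in for the other's, nothing on the continuum model's accuracy; with 1.8 kcal/mol of margin on 2.6 kcal/mol, eight cases of ten share the sign of the shift, while its size runs from +1.7 kcal/mol to +4.4 kcal/mol. For the step at hand, 7.3 kcal/mol plus 2.6 kcal/mol gives 9.9 kcal/mol; in the conductor-like model of acetonitrile the calculation finds 11.4 kcal/mol, and that leaves 1.5 kcal/mol, inside the margin; without the 2.6 kcal/mol of the rule the gap is 4.1 kcal/mol.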